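If I change the level of theory, how far does the barrier of this step differ?

Let us read the structures as drawn: `CC[N:8]=[N+:9]=[N-:3].Clc1cccc([C:1]#[N:2])c1>>CC[n:8]1[n:9][n:3][n:2][c:1]1-c1cccc(Cl)c1`. An ethyl group sits on N8, at one end of the azide chain N8, N9, N3. N9, in the middle, carries the formal positive charge, and N3, at the other end, carries the formal negative charge and no further group. In the other molecule, C1 is the carbon of the cyano group. It is bonded to a benzene ring that bears a chlorine atom in the meta position, and N2, at the far end of the cyano group, carries no further group. Two new bonds must form, N8-C1 and N3-N2, and the drawn product has a ring of five atoms: N8, N9, N3, N2 and C1. The ethyl group stays on N8, and the chlorinated benzene ring stays on C1. The step drawn here, read from left to right, is a 1,3-dipolar cycloaddition of an organic azide to a cyano group.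

Between those two sides lies a saddle point, where the reacting atoms form a ring of five atoms. The saddle point and the minima on both sides were optimised at B3LYP-D3(BJ)/def2-SVP in the gas phase, and every other level you will meet here is a single point on those same structures. Two questions stand open. How far from the barrier at the geometry's own level does each other level stand, and on which side? And what is the barrier at each level? Here the level is B3LYP-D3(BJ)/def2-SVP in the gas phase, energies are told in electronic energy and a barrier is measured from the separated molecules, save where something else is named.

For the first single point, with B3LYP-D3(BJ)/def2-SVP as the reference, M06-2X/6-31G(d)//B3LYP-D3(BJ)/def2-SVP gives a barrier, counted from the separated molecules, that is 3.5 kcal/mol higher, in electronic energy in the gas phase. The next three levels all carry the same basis set. Of these, take one at a time: with B3LYP-D3(BJ)/def2-SVP as the reference, PBE0-D3(BJ)/def2-TZVP//B3LYP-D3(BJ)/def2-SVP gives a barrier, counted from the separated molecules, that is 2.6 kcal/mol higher, in electronic energy in the gas phase. Then, with B3LYP-D3(BJ)/def2-SVP as the reference, ωB97M-V/def2-TZVP//B3LYP-D3(BJ)/def2-SVP gives a barrier, counted from the separated molecules, that is 4.8 kcal/mol higher, in electronic energy in the gas phase. And for the remaining level, with B3LYP-D3(BJ)/def2-SVP as the reference, ωB97X-D/def2-TZVP//B3LYP-D3(BJ)/def2-SVP gives a barrier, counted from the separated molecules, that is 7.3 kcal/mol higher, in electronic energy in the gas phase.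

What, then, is the barrier at each level? Level after level on the same structures (the saddle point and the minima on both sides, from B3LYP-D3(BJ)/def2-SVP), the barrier in electronic energy above the separated molecules in the gas phase reads 19.5 kcal/mol at B3LYP-D3(BJ)/def2-SVP, 23.0 kcal/mol at M06-2X/6-31G(d), 22.1 kcal/mol at PBE0-D3(BJ)/def2-TZVP, 24.3 kcal/mol at ωB97M-V/def2-TZVP and 26.8 kcal/mol at ωB97X-D/def2-TZVP.

The two sides of the step also differ in energy, and the same question applies there. What is the reaction energy at each level? The calculation gives a -33.5 kcal/mol reaction energy at B3LYP-D3(BJ)/def2-SVP in the gas phase, in electronic energy, between the separate, relaxed molecules of the two sides. The first single point yields a -38.4 kcal/mol reaction energy at M06-2X/6-31G(d)//B3LYP-D3(BJ)/def2-SVP in the gas phase, in electronic energy, between the separate, relaxed molecules of the two sides. The next one brings a -37.9 kcal/mol reaction energy at PBE0-D3(BJ)/def2-TZVP//B3LYP-D3(BJ)/def2-SVP in the gas phase, in electronic energy, between the separate, relaxed molecules of the two sides. Then comes a -34.7 kcal/mol reaction energy at ωB97M-V/def2-TZVP//B3LYP-D3(BJ)/def2-SVP in the gas phase, in electronic energy, between the separate, relaxed molecules of the two sides. The remaining level has a -33.7 kcal/mol reaction energy at ωB97X-D/def2-TZVP//B3LYP-D3(BJ)/def2-SVP in the gas phase, in electronic energy, between the separate, relaxed molecules of the two sides.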